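Start with what is drawn. The dipole `C=CC[N+:1](=[CH2:9])[O-:2]` has an unsubstituted methylene C9 double-bonded to N1, an oxide O2 on N1, and an allyl group as the third substituent on N1. The alkene `[CH2:8]=[CH:6]C1CC1` has a terminal methylene C8 and an internal carbon C6 that bears the cyclopropyl ring. C9-C6 forms and O2-C8 forms, giving `C=CCN1C[C@@H](C2CC2)CO1`. The reacting atoms make a ring of five atoms at the transition state, and the path is the exo one.

The forecaster reasoned that the dipole, bare at carbon, would be small and open to approach. It thought that the allyl group would act as a plain alkyl group and that the cyclopropyl group would be only a mild donor. With no activating group on either partner, the barrier should sit where unactivated additions of this type usually do. For the reaction energy the forecaster argued that two pi bonds would be traded for two sigma bonds in a relaxed ring, so the step should be clearly exothermic. It expected the loss of the dipole's own stabilisation to take a little of that back.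

Convention for these notes: the level is ωB97M-V/def2-TZVP//B3LYP-D3(BJ)/def2-SVP in the gas phase and the energies are given in electronic energy, unless something else is named; a barrier is counted from the separated molecules. The calculation finds a barrier of 14.1 kcal/mol in electronic energy above the separated molecules at ωB97M-V/def2-TZVP//B3LYP-D3(BJ)/def2-SVP in the gas phase. On that number, the blind forecast of 14.5 kcal/mol for the barrier in electronic energy above the separated molecules at ωB97M-V/def2-TZVP//B3LYP-D3(BJ)/def2-SVP in the gas phase came out 0.4 kcal/mol too high, which counts as a hit. The product side comes with a -33.6 kcal/mol reaction energy in electronic energy between the separate, relaxed molecules of the two sides at ωB97M-V/def2-TZVP//B3LYP-D3(BJ)/def2-SVP in the gas phase. The blind forecast of -31.0 kcal/mol for the reaction energy in electronic energy between the separate, relaxed molecules of the two sides at ωB97M-V/def2-TZVP//B3LYP-D3(BJ)/def2-SVP in the gas phase came out 2.6 kcal/mol too high.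

Now the kinds of energy. Zero-point energy is the vibrational energy that a molecule keeps even in its lowest vibrational state. Adding it gives a barrier of 15.6 kcal/mol in electronic energy with zero-point energy above the separated molecules at ωB97M-V/def2-TZVP//B3LYP-D3(BJ)/def2-SVP in the gas phase. Next in line is a barrier of 14.9 kcal/mol in enthalpy above the separated molecules at ωB97M-V/def2-TZVP//B3LYP-D3(BJ)/def2-SVP in the gas phase. The free-energy step is the one to remember: a barrier of 28.2 kcal/mol in free energy (harmonic, 1 atm) above the separated molecules at ωB97M-V/def2-TZVP//B3LYP-D3(BJ)/def2-SVP in the gas phase. Treating the low modes differently yields a barrier of 28.9 kcal/mol in free energy (low modes after Grimme, 1 atm) above the separated molecules at ωB97M-V/def2-TZVP//B3LYP-D3(BJ)/def2-SVP in the gas phase. Changing the standard state as well leaves a barrier of 27.0 kcal/mol in free energy (low modes after Grimme, 1 M) above the separated molecules at ωB97M-V/def2-TZVP//B3LYP-D3(BJ)/def2-SVP in the gas phase.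

Then the starting point of the count. The two partners form a complex, and from there the same saddle point has a barrier of 19.5 kcal/mol in electronic energy above the complex of the two partners at ωB97M-V/def2-TZVP//B3LYP-D3(BJ)/def2-SVP in the gas phase. With the complex as zero the free-energy version is a barrier of 22.1 kcal/mol in free energy (harmonic, 1 atm) above the complex of the two partners at ωB97M-V/def2-TZVP//B3LYP-D3(BJ)/def2-SVP in the gas phase. At the level of the geometries, counted from the complex of the two partners the barrier in electronic energy at B3LYP-D3(BJ)/def2-SVP in the gas phase is 7.5 kcal/mol higher than counted from the separated molecules. One caution: in a basis of this size each partner borrows the other's basis functions once the two are close, which lowers the complex and the transition state by a few kcal/mol against the separated molecules (basis-set superposition).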